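What could the forecaster see, and what was hidden? It had the drawn structures, the list of bonds that change, and the question; every number of the calculation was withheld. The reactant is `C=C(/[CH:8]=[CH:2]\O)[NH:9]O`. In it N9 carries a hydroxyl group and a hydrogen, and C2 carries a hydroxyl group and is drawn with a double bond to C8. The product is `C=C1[CH-:8][C@H:2](O)[N@H+:9]1O`. There N9-C2 forms, a ring of four atoms closes, N9 bears a formal positive charge and C8 a formal negative one. No proton moves and no second molecule takes part.

The forecaster reasoned that the lone pair on nitrogen would have to attack C2 and push the electrons of the double bond onto C8. It reasoned that nothing in the product would relieve the separated charges, since no proton moves and no partner is at hand. The forecaster expected the small ring, the charges and the lost conjugation to place the product high above the reactant. From this the forecaster concluded that the new bond should already be largely made at the saddle point. The forecaster thought that both hydroxyl groups would add to the barrier. It reasoned that spreading the negative charge toward the methylene group might help somewhat, but that this could not make up for the cost of the ring. The forecaster argued that twisting the conjugated frame would also be paid for at the saddle point. So a very high barrier was expected, and a forming bond that should be somewhat stretched beyond a single bond.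

What has to be known at the outset? Whether there is one saddle point and one motion. The calculation finds a single imaginary frequency of 542i cm-1, and the path runs in one stage.

How close have the two atoms come there? The calculation gives an N9-C2 distance of 1.95 Å at the transition state. On this length: the forecast of 1.85 Å for N9-C2 is 0.10 Å shorter than the calculated value and counts as a hit. For reference, the closed ring shows an N9-C2 distance of 1.59 Å at the product end of the path.

How far has the bonding itself come? A convention is needed for that: by bond order is meant the Wiberg bond order in the IAO basis, by charge the IAO charge, at B3LYP-D3(BJ)/def2-SVP. The calculation gives a bond order of 0.47 for N9-C2 at the transition state and a bond order of 1.21 for C2-C8. Counted as progress, N9-C2 stands at 60% of its change in bond order. On the place of the saddle point along the path: the blind forecast that the transition state would be late holds: the saddle point is late.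

How high does the product lie, and how high the saddle point? Here too a convention comes in: energies are given in electronic energy at ωB97M-V/def2-TZVP//B3LYP-D3(BJ)/def2-SVP in the gas phase, unless something else is named, and a barrier is counted from the minimum at the reactant end of the path. For the product the calculation gives a 48.1 kcal/mol reaction energy in electronic energy between the minima at the two ends of the path at ωB97M-V/def2-TZVP//B3LYP-D3(BJ)/def2-SVP in the gas phase. Does the climb depend on the functional? One functional gives a barrier of 64.9 kcal/mol in electronic energy above the minimum at the reactant end of the path at B3LYP-D3(BJ)/def2-SVP in the gas phase. A second gives a barrier of 64.8 kcal/mol in electronic energy above the minimum at the reactant end of the path at M06-2X/def2-TZVP//B3LYP-D3(BJ)/def2-SVP in the gas phase. The third gives a barrier of 63.2 kcal/mol in electronic energy above the minimum at the reactant end of the path at ωB97M-V/def2-TZVP//B3LYP-D3(BJ)/def2-SVP in the gas phase. On the barrier: the blind forecast of 48.0 kcal/mol for the barrier in electronic energy above the minimum at the reactant end of the path at ωB97M-V/def2-TZVP//B3LYP-D3(BJ)/def2-SVP in the gas phase lies 15.2 kcal/mol under the calculated value.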